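In `COC(=O)[C:6]1=[C:2](c2cccc(Cl)c2)[N:5](C)[C:4](=[O:3])[C:1]1=[O:8]>>COC(=O)[C:6](/[C:2](c1cccc(Cl)c1)=[N:5]/C)=[C:1]=[O:8].[C-:4]#[O+:3]` the bonds that have to be broken are N5-C4 and C4-C1, and the drawn products hold no bond between atoms that stand apart in the reactant. As drawn, from left to right, this step is a loss of carbon monoxide from a pyrrole-2,3-dione to an imidoylketene. The reactant is built on a five-membered ring of C6, C2, N5, C4 and C1, with a drawn double bond between C6 and C2. C1 and C4 are neighbouring carbonyl carbons: C1 carries O8 as a ketone oxygen, and C4 carries O3 as an amide oxygen. N5 has its two ring bonds, to C2 and C4, and bears a methyl group as its third substituent. C2 bears the chlorophenyl ring, in which the chlorine stands meta to the carbon attached to C2. C6 bears the methyl ester group through the ester's carbonyl carbon. Neither C1 nor C4 has any substituent beyond its oxygen and its ring neighbours, and no hydrogen stands on any of the five ring atoms. N5-C4 and C4-C1 break, and this takes C4 and O3 out of the ring as the second product, carbon monoxide, in which C4-O3 rises to a triple bond. What remains is an open chain, in which N5-C2 rises to a double bond, C6-C2 drops to a single bond and C1-C6 rises to a double bond. C1 now bears only C6 and O8, the ketene unit, and N5 is the imine nitrogen, with its methyl group, on C2. Geometries from B3LYP-D3(BJ)/def2-SVP; on them electronic energies in the gas phase, barriers from the reactant at its lowest located minimum. Between B3LYP/def2-SVP and B3LYP-D3(BJ)/def2-SVP this step's barrier moves by -0.9 kcal/mol: from 46.3 kcal/mol to 45.4 kcal/mol. In its class, 125 steps computed alike, the same change comes to -0.6 kcal/mol in the median and to between -1.1 kcal/mol and -0.2 kcal/mol in eight of ten: this step lies inside that span. In eight of ten or more of these steps the class's median, added to the barrier at B3LYP/def2-SVP, gave the barrier at B3LYP-D3(BJ)/def2-SVP to within 0.5 kcal/mol: on a next step of the class computed alike allow for that much. This step's own sum, 45.7 kcal/mol, misses its barrier at B3LYP-D3(BJ)/def2-SVP by 0.3 kcal/mol: within the allowance; with nothing added the two barriers lie 0.9 kcal/mol apart; this step is one of the 125 steps counted.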